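We start from the bonds: in `CC(C)Cc1cc[c:4]([O:1]/[CH:9]=[N:3]/C)nc1>>CC(C)Cc1cc[c:4]([N:3](C)[CH:9]=[O:1])nc1`, C4-N3 has to be made and C4-O1 has to be broken. Let us read both sides of the arrow slowly. On the left, O1 bridges C4 and C9, and C9 carries a double bond to N3, which holds its methyl group. On the right, N3 has three carbon neighbours, C4, C9 and that methyl group, and O1 is bonded to C9 alone. C9 keeps both O1 and N3 on each side of the arrow, so O1-C9 rises to a double bond and C9-N3 drops to a single bond. The ring with its nitrogen and its isobutyl group is drawn alike on both sides.

As drawn, from left to right, this step is a Chapman rearrangement.

Two things are open for us. How high is the saddle point that connects these two structures? And how far does that number differ from level to level on one set of geometries?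

We have the saddle point and the minima on both sides optimised at B3LYP-D3(BJ)/def2-SVP. That is the geometry's own level, and each other level here is a single point on those geometries. Unless something else is named, barriers are counted from the reactant at its lowest located minimum and given in electronic energy, in the gas phase, at B3LYP-D3(BJ)/def2-SVP. The climb from the reactant comes out as a 40.6 kcal/mol barrier in electronic energy above the reactant at its lowest located minimum at B3LYP-D3(BJ)/def2-SVP in the gas phase. For the step as a whole we have a -24.1 kcal/mol reaction energy in electronic energy between the reactant and the product, each at its lowest located minimum at B3LYP-D3(BJ)/def2-SVP in the gas phase.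

Now we take the level whose name differs from that one in the basis set alone. Its climb is a 40.7 kcal/mol barrier in electronic energy above the reactant at its lowest located minimum at B3LYP-D3(BJ)/6-31G(d)//B3LYP-D3(BJ)/def2-SVP in the gas phase. The step as a whole comes to a -22.3 kcal/mol reaction energy in electronic energy between the reactant and the product, each at its lowest located minimum at B3LYP-D3(BJ)/6-31G(d)//B3LYP-D3(BJ)/def2-SVP in the gas phase. Set against B3LYP-D3(BJ)/def2-SVP, B3LYP-D3(BJ)/6-31G(d)//B3LYP-D3(BJ)/def2-SVP moves the barrier, counted from the reactant at its lowest located minimum, by 0.1 kcal/mol: the two values count as about the same; both barriers are in electronic energy in the gas phase.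

Then we keep the basis set of the geometry's own level and turn to the other functional on our list. Here the climb is a 39.7 kcal/mol barrier in electronic energy above the reactant at its lowest located minimum at PBE0-D3(BJ)/def2-SVP//B3LYP-D3(BJ)/def2-SVP in the gas phase. The step as a whole comes to a -25.4 kcal/mol reaction energy in electronic energy between the reactant and the product, each at its lowest located minimum at PBE0-D3(BJ)/def2-SVP//B3LYP-D3(BJ)/def2-SVP in the gas phase. Set against B3LYP-D3(BJ)/def2-SVP, PBE0-D3(BJ)/def2-SVP//B3LYP-D3(BJ)/def2-SVP moves the barrier, counted from the reactant at its lowest located minimum, by 0.9 kcal/mol: the two values count as about the same; both barriers are in electronic energy in the gas phase.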